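What sits on and next to the reacting atoms in `CC(C)(c1cccc(C(F)(F)F)c1)[CH:9]=[O+:7][BH3-:6]>>CC(C)(c1cccc(C(F)(F)F)c1)[CH2:9][O:7][BH2:6]`? The step drawn here, read from left to right, is a hydride shift from boron to carbon in the Lewis adduct of a borane and a carbonyl compound.

C9 is the carbonyl carbon of the adduct. It carries one hydrogen of its own, and its remaining neighbour is a carbon with no hydrogen on it. That neighbour bears two methyl groups and a benzene ring, and the ring has a trifluoromethyl group meta to the point of attachment. O7 stands between C9 and B6, with a double bond to C9 and a single bond to B6, and it bears the formal positive charge. B6 bears three hydrogens, H6 among them, and the formal negative charge.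

Which atom changes its partner? H6 alone does. It starts on B6 and ends on C9. B6 and C9 are both bonded to O7 in the reactant and in the product. The two other hydrogens on B6 and the hydrogen already on C9 stay where they are as drawn.

Which bonds change? One bond forms and one breaks: H6-C9 is the new bond, and B6-H6 is lost. C9-O7 drops to a single bond. B6-O7 is drawn as a single bond on both sides of the arrow.

What is new in the product? C9 is now a methylene carbon, bearing the former H6 and its original hydrogen. B6 now bears two hydrogens and O7, and neither B6 nor O7 shows a formal charge.

On geometries from B3LYP-D3(BJ)/def2-SVP throughout: electronic energies in the gas phase, with barriers from the reactant at its lowest located minimum. This step's barrier is 13.3 kcal/mol at M06-2X/def2-TZVP and 13.4 kcal/mol at ωB97M-V/def2-TZVP: it moves by +0.1 kcal/mol. For that change the class's median is 0.0 kcal/mol over 120 steps computed alike; eight of ten lie between -0.3 kcal/mol and +0.4 kcal/mol; this step lies inside that span. Between M06-2X/def2-TZVP and ωB97M-V/def2-TZVP the class's median move is small, 0.0 kcal/mol: on a next step of this class computed alike it is the allowance that counts: 0.4 kcal/mol around the barrier at M06-2X/def2-TZVP with the median added, as in eight of ten or more of these steps. On this step itself 13.3 kcal/mol with the median added gives 13.3 kcal/mol, 0.1 kcal/mol from the 13.4 kcal/mol at ωB97M-V/def2-TZVP: within that allowance; with nothing added the two barriers lie 0.1 kcal/mol apart; this step is itself among the 120 steps counted.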